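`C[N-:3][N+:7]#[C:2]C(F)(F)F.CCO[C:5]#[CH:4]`

Which bonds have to be made and broken among C2, C5, N3 and C4? Take the step as drawn and read them off: `C[N-:3][N+:7]#[C:2]C(F)(F)F.CCO[C:5]#[CH:4]>>CCO[c:5]1[c:2](C(F)(F)F)[n:7][n:3](C)[cH:4]1`. The step drawn here, read from left to right, is a 1,3-dipolar cycloaddition of a nitrile imine to an alkyne.

Look at the left side. The molecule with two nitrogens is an open chain: N3 bears a methyl group and the formal negative charge, N7 bears the formal positive charge, and a triple bond joins N7 to C2, the carbon with the trifluoromethyl group. The second molecule is ethoxyacetylene: C5 carries the ethoxy group through its oxygen, and C4, the other end of the C5-C4 triple bond, carries a hydrogen. What do you find on the right? One neutral molecule, a ring of five atoms, running C2, N7, N3, C4, C5. You can name two new bonds there. C2-C5 forms between the carbon with the trifluoromethyl group and the carbon with the ethoxy group. N3-C4 forms between the nitrogen with the methyl group and the carbon with the hydrogen. And which bonds are gone? No pair of atoms bonded on the left comes apart on the right. What disappears from the drawing is the two triple bonds: C2-N7 and C5-C4 each stand as ring bonds in the product, and the formal charges on N3 and N7 are gone as well.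

In this class two molecules become one; for both reaction energies the reactant side's energy is taken off the product side's: a difference between the separate, relaxed molecules of the two sides; the level is B3LYP-D3(BJ)/def2-SVP in the gas phase, for geometries and harmonic frequencies too. This step's reaction energy is -118.3 kcal/mol in electronic energy and -112.7 kcal/mol with zero-point energy: a correction of +5.6 kcal/mol. The correction is a change in zero-point energy, the energy that every vibration keeps even at absolute zero: one molecule made from two has more vibrations than the two had together. Whatever the class, over 22,029 computed steps in which two molecules become one, the largest with 28 non-hydrogen atoms, the middle one of the corrections is +4.5 kcal/mol; four in five stay between +3.4 kcal/mol and +5.6 kcal/mol; a step of an unknown class can go by this: add 4.5 kcal/mol to its electronic reaction energy, give or take 1.1 kcal/mol. That count is mostly of cycloadditions, though, and a whole class of any kind can lie outside its margin. Among 384 counted steps of this class the median correction is +5.8 kcal/mol; +5.3 kcal/mol to +7.0 kcal/mol holds four in five; this step lies inside that range. To estimate the reaction energy with zero-point energy of a further step of this class, add 5.8 kcal/mol to its electronic reaction energy and allow 1.2 kcal/mol (how far that range reaches from its median); it is the correction's spread that the margin measures: how accurate the reaction energy is at this level is another matter. For this step the count of molecules alone leads to -113.8 kcal/mol, the calculation to -112.7 kcal/mol: a gap of 1.1 kcal/mol, inside the count's margin of 1.1 kcal/mol. With the class known, -118.3 kcal/mol plus 5.8 kcal/mol comes to -112.5 kcal/mol, which leaves 0.2 kcal/mol to the computed -112.7 kcal/mol, inside the class's margin of 1.2 kcal/mol; of the two the class's rule lands nearer.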